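`C/[N+:3]([CH2-:5])=[CH:8]\C#N.C[CH:7]=[CH2:6]>>C[N:3]1[CH2:5][CH2:6][C@H:7](C)[C@@H:8]1C#N`

`C/[N+:3]([CH2-:5])=[CH:8]\C#N.FC(F)(F)[CH:7]=[CH2:6]>>C[N:3]1[CH2:5][CH2:6][C@H:7](C(F)(F)F)[C@@H:8]1C#N`

The two reactions shown share their class: either one, taken from left to right as drawn, is a 1,3-dipolar cycloaddition of an azomethine ylide to an alkene.

The same azomethine ylide stands on the left-hand side of both reactions. In it N3 carries a formal positive charge and a methyl group. N3 is bonded to C5, a methylene end with a formal negative charge, and by a double bond to C8, which bears the cyano group. Beside the ylide stands an alkene, whose terminal carbon C6 is doubly bonded to C7. The right-hand side of each reaction is one molecule, a five-membered ring with one nitrogen atom. The same changes separate the two sides in both reactions. C8-C7 forms and C5-C6 forms, and the ring closes through these new bonds. C7-C6 drops to a single bond. The double bond from the nitrogen to the cyano-bearing carbon is single on the right-hand side, and the formal charges are gone. The methyl member has a methyl group on C7, and the trifluoromethyl member has a trifluoromethyl group there. This is the one group that differs. On each side it stands directly on an atom whose bonds change: on the left-hand side on the alkene carbon C7, on the right-hand side on the ring carbon C7, which is bonded to C6 and C8.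

The same structures, those optimised in the gas phase, are used in both media; lower means more negative or less positive, and a lower member is named only where the two differ by more than 1.0 kcal/mol; one definition serves both members: right-hand side less left-hand side, taken between the separate, relaxed molecules of the two sides; neither the kind of energy nor the level changes: each number is an electronic reaction energy at B3LYP-D3(BJ)/def2-SVP.

For the reaction energy in the gas phase the calculation returns -56.8 kcal/mol for the methyl member and -57.3 kcal/mol for the trifluoromethyl member; neither is named as the lower, since 0.5 kcal/mol is too close to call.

In a conductor-like polarizable continuum model of acetonitrile, -52.4 kcal/mol is computed as the reaction energy of the methyl member, -53.5 kcal/mol as that of the trifluoromethyl member; the trifluoromethyl member's reaction energy is the lower of the two, by 1.1 kcal/mol.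

The difference, the trifluoromethyl member's reaction energy less the methyl member's, is what a formal exchange would cost or give: the trifluoromethyl member's reaction forwards together with the methyl member's backwards.

Between the gas phase and the conductor-like model of acetonitrile the shifts in reaction energy are +4.4 kcal/mol for the methyl member, +3.8 kcal/mol for the trifluoromethyl member: the difference goes from -0.5 kcal/mol to -1.1 kcal/mol, a change of 0.6 kcal/mol.

For 381 counted pairs from 354 reactions of the class, signs aside, the median is 4.3 kcal/mol for a reaction energy's shift and 0.5 kcal/mol for a difference's change, and 1.0 kcal/mol bounds the change in eight pairs out of ten; a lower member can be named in the gas phase in 298 pairs: in the conductor-like model of acetonitrile the same member is lower in 280, the other in none, and the call is too close in 18; this pair is one of the pairs counted for the class.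

Given a further pair from this class, carry the difference in the gas phase over unchanged; eight times out of ten the difference in the conductor-like model of acetonitrile lies within 1.0 kcal/mol of that; in 280 of the 298 ranked pairs the lower member stays the same; one reaction energy alone shifts by 4.3 kcal/mol in the median, at least double the 0.5 kcal/mol of a difference; the accuracy of the continuum model is not what these counts test.

Carried over unchanged, this pair's difference would be off by 0.6 kcal/mol, within the 1.0 kcal/mol allowed; in the gas phase no lower member can be named, while in the conductor-like model of acetonitrile the trifluoromethyl member lies lower.

How often such an estimate holds was counted on some computed cases of the class; for further cases it may hold less often.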